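In `C[N-:3][N+:1]#[C:6]c1ccc(F)cc1.N#C[C:7]#[CH:8]>>C[n:3]1[n:1][c:6](-c2ccc(F)cc2)[c:7](C#N)[cH:8]1`, each reacting atom carries its group in plain view: a methyl group on N3 and a para-fluorophenyl ring on C6 of the nitrile imine, a cyano group on C7 and a hydrogen on C8 of the alkyne. As drawn, from left to right, this step is a 1,3-dipolar cycloaddition of a nitrile imine to an alkyne.

The nitrile imine `C[N-:3][N+:1]#[C:6]c1ccc(F)cc1` is built around a chain of three atoms, N3, N1 and C6, drawn with a negative charge on N3, a positive charge on N1 and a triple bond between N1 and C6. N1 carries no group of its own. The six-membered carbon ring on C6 bears fluorine at the position opposite C6. The alkyne `[CH:8]#[C:7]C#N` holds two triple bonds: the one between C7 and C8, which reacts, and the one within the cyano group, which is drawn unchanged on both sides of the arrow. C8 is the terminal carbon of the alkyne.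

The labels pair the ends of the two partners. C6 meets C7, so the carbon bearing the aryl ring binds the carbon bearing the cyano group, and C6-C7 forms. N3 meets C8, so the methyl-bearing nitrogen binds the terminal carbon, and N3-C8 forms. Two bonds form and none breaks. C6-N1 and C7-C8, each drawn triple in the reactants, remain as bonds of the new ring. The nitrile imine supplies three ring atoms and the alkyne two. The product `C[n:3]1[cH:8][c:7](C#N)[c:6](-c2ccc(F)cc2)[n:1]1` is a pyrazole, a five-membered ring of N3, N1, C6, C7 and C8, neutral at every atom as drawn, with N1 as its unsubstituted nitrogen.

The geometries come from B3LYP-D3(BJ)/def2-SVP; the barriers, electronic energies in the gas phase, count from the complex of the two partners. At B3LYP-D3(BJ)/def2-SVP the saddle point lies 2.7 kcal/mol below the separated molecules and above the complex to which they first bind, 7.7 kcal/mol below them: the barriers here count from that complex. The depth of the complex is no sharp number here: in a double-zeta basis close partners borrow each other's basis functions, and that lowers both the complex and the transition state by a few kcal/mol against the separated molecules. Between B3LYP-D3(BJ)/def2-SVP and ωB97M-V/def2-TZVP this step's barrier moves by +1.6 kcal/mol: from 5.0 kcal/mol to 6.6 kcal/mol. In its class, 153 steps computed alike, the same change comes to +1.8 kcal/mol in the median and to between +0.7 kcal/mol and +2.9 kcal/mol in eight of ten: this step lies inside that span. The barrier at B3LYP-D3(BJ)/def2-SVP with the class's median added came within 1.1 kcal/mol of the barrier at ωB97M-V/def2-TZVP in eight of ten or more of these steps: allow for as much on a next step of the class. For this step the sum is 6.8 kcal/mol and the barrier at ωB97M-V/def2-TZVP 6.6 kcal/mol: 0.2 kcal/mol apart, within the allowance; with nothing added the two barriers lie 1.6 kcal/mol apart; this step is one of the 153 steps counted.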